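Which bonds change in this step, and what is its barrier?

Start with the drawing: `C1CC1[C:9]([O:1][CH2:4][CH:2]=[CH2:5])=[S:3]>>C1CC1[C:9](=[O:1])[S:3][CH2:5][CH:2]=[CH2:4]`.

As drawn, from left to right, this step is a [3,3] rearrangement of an O-allylic thiono compound to the S-allylic thiolo compound, drawn as one step.

Take the groups on the reacting atoms one at a time. C9 carries a cyclopropyl ring of three carbons, is double-bonded to S3 and is single-bonded to O1. O1 bears the allyl chain: C4 is a methylene carbon joined to O1, C2 is the methine carbon next to it, and C5 is the methylene end, double-bonded to C2. S3 carries no group beyond C9. Across the step, O1-C4 breaks and S3-C5 forms. C9-O1 rises to a double bond, and S3-C9 drops to a single bond. In the chain, C4-C2 rises to a double bond, and C2-C5 drops to a single bond.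

No structure was relaxed in a solvent model: each such model acts on the gas-phase geometries as they are; as its zero a barrier has the reactant at its lowest located minimum; all barriers rest on electronic energies from B3LYP-D3(BJ)/def2-SVP. This step has a barrier of 28.0 kcal/mol in the gas phase and one of 27.5 kcal/mol in a conductor-like polarizable continuum model of toluene: the change of medium shifts the barrier by -0.5 kcal/mol. Across the 367 steps counted in this class, the same change of medium shifts the barrier by -0.9 kcal/mol in the median, and by -1.3 kcal/mol to -0.3 kcal/mol in eight of ten; this step is one of the counted; it lies within that span. Should a further step of the class come up, take 0.9 kcal/mol off the value in the gas phase, and the result estimates that step's barrier in the conductor-like model of toluene; the margin that goes with the estimate is 0.6 kcal/mol, the span's greatest distance from the median; that margin is on the change of medium alone; more than half of the median shift is margin here (0.6 kcal/mol of 0.9 kcal/mol): the direction carries to a further step, the size much less so. Taking this step as the case, 28.0 kcal/mol less 0.9 kcal/mol is 27.1 kcal/mol; computed in the conductor-like model of toluene, the barrier is 27.5 kcal/mol, and that leaves 0.4 kcal/mol, inside the margin; with nothing taken off the gap would be 0.5 kcal/mol.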